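How far along its path does the saddle point of this step lie, and does that go with the other steps of its kind?

Let us begin at the reactant end of the path, where no bond has started to change, and take the structures one at a time. The reaction as drawn is `O=[C:2]=[CH2:6].FC[C:7]#[CH:4]>>O=[C:2]1[CH2:6][CH:4]=[C:7]1CF`. The step drawn here, read from left to right, is a [2+2] cycloaddition of a ketene with an alkyne to a cyclobutenone.

Look at the left-hand side. The ketene `O=[C:2]=[CH2:6]` is a chain of three non-hydrogen atoms: the oxygen, then C2, then C6. C2 stands in the middle, with a double bond to the oxygen and a double bond to C6, and it carries no hydrogen. C6 is a methylene end with two hydrogens.

The alkyne `FC[C:7]#[CH:4]` has its triple bond between C7 and C4. C4 is the terminal carbon and carries one hydrogen. C7 carries the fluoromethyl group, so the fluorine sits on a carbon next to C7 and is not bonded to a reacting atom itself.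

Now trace the atoms across to the product `O=[C:2]1[CH2:6][CH:4]=[C:7]1CF`. Two bonds form. C6-C4 joins the methylene end of the ketene to the terminal carbon of the alkyne. C2-C7 joins the central carbon of the ketene to the alkyne carbon that bears the fluoromethyl group. Each new bond ties one ketene carbon to one alkyne carbon, so C2, C6, C4 and C7 make up a four-membered ring in the drawn product.

Two bonds that are already there change as well. C6-C2 drops to a single bond. C7-C4 drops to a double bond and stands as the one carbon-carbon double bond of the ring. The carbon-oxygen double bond at C2 is drawn the same on both sides, so C2 is the ring's ketone carbon, with C6 and C7 as its ring neighbours. The fluoromethyl group stays on C7, right beside that ketone carbon, and the hydrogen stays on C4.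

How far have C6-C4 and C2-C7 come at the saddle point, and where does that stand among the steps of this class?

At B3LYP-D3(BJ)/def2-SVP in the gas phase: electronic energies, counted from the complex of the two partners; a bond's progress is the share made of its change in Wiberg bond order between the path's two ends. 30.0 kcal/mol up to the saddle point, -36.4 kcal/mol from end to end of the path. The saddle point in numbers: C6-C4 2.51 Å (bond order 0.31) and C2-C7 1.70 Å (bond order 0.60). 45%: so far, on the mean, the two forming bonds have come at the saddle point; over 39 steps of the class, computed alike, the median is 42%, and the middle eight tenths run from 29% to 46%: this step lies at the upper edge of that span, within a point of its end. These steps split at their median reaction energy, -40.0 kcal/mol: the more downhill half has its saddle points at a median of 36%, the other half at 45%: in this class the bonds have come less far at the saddle points of the more downhill steps; this step is of the less downhill half. Three classes computed alike, in the order of their median reaction energies, each with that median and with the median of how far the bonds have come at its saddle points: this step's class, 39 steps: -40.0 kcal/mol, 42%; a [4+2] cycloaddition of an alpha-oxoketene with a carbonyl compound to a 1,3-dioxin-4-one, 136 steps: -22.6 kcal/mol, 24%; a 1,3-shift of a silyl group from nitrogen to oxygen, 90 steps: +4.7 kcal/mol, 50%. Of every 100 steps of this step's class 0 have the bond in C6-C4's place further along at the saddle point, 97 the one in C2-C7's place, and in 3 the two are level or no call can be made; in this step C2-C7 is the further along. On a next step of this step's class allow for 13 points to either side of the class's median: eight of ten or more of its steps lie within that; less far the more downhill that next step is.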